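`CC[N+:2](=[CH2:9])[C-:3](C#N)[C:4](CC(=O)OC)=[O:8]`

C9-O8 is the one bond to make here, and no bond breaks as drawn: `CC[N+:2](=[CH2:9])[C-:3](C#N)[C:4](CC(=O)OC)=[O:8]>>CC[N:2]1[CH2:9][O:8][C:4](CC(=O)OC)=[C:3]1C#N`. The rest is a reshuffling of bond orders in the same step: N2-C9 drops to a single bond, C4-O8 drops to a single bond, and C3-C4 rises to a double bond. Reading the left side, N2 carries the formal positive charge, the ethyl group and the methylene C9. C3 carries the formal negative charge and the cyano group, and C4 carries O8 and an arm ending in the methyl ester. O8 reaches over to the methylene end, so a ring closes. The drawn product has a five-membered ring with one nitrogen and one oxygen in it, and both formal charges are gone.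

As drawn, from left to right, this step is a ring closure of an acyl azomethine ylide to a 4-oxazoline.

How high is the saddle point above the reactant? And how many numbers can honestly be called its barrier? Which way does each change in the kind of energy move it?

Start from the bare number. The setting, unless another is named: electronic energy, ωB97M-V/def2-TZVP//B3LYP-D3(BJ)/def2-SVP, the gas phase, with a barrier measured from the reactant at its lowest located minimum. The step comes with a 7.5 kcal/mol barrier at ωB97M-V/def2-TZVP//B3LYP-D3(BJ)/def2-SVP in the gas phase, in electronic energy, above the reactant at its lowest located minimum.

Zero-point energy is the next kind, and with it the step shows a 7.8 kcal/mol barrier at ωB97M-V/def2-TZVP//B3LYP-D3(BJ)/def2-SVP in the gas phase, in electronic energy with zero-point energy, above the reactant at its lowest located minimum. For the shift itself, going from electronic energy to electronic energy with zero-point energy at B3LYP-D3(BJ)/def2-SVP in the gas phase moves the barrier, counted from the reactant at its lowest located minimum, by 0.3 kcal/mol: the two values count as about the same.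

Enthalpy comes next, where the step has a 7.1 kcal/mol barrier at ωB97M-V/def2-TZVP//B3LYP-D3(BJ)/def2-SVP in the gas phase, in enthalpy, above the reactant at its lowest located minimum. As for the shift, going from electronic energy to enthalpy at B3LYP-D3(BJ)/def2-SVP in the gas phase moves the barrier, counted from the reactant at its lowest located minimum, by 0.4 kcal/mol: the two values count as about the same.

Then free energy, where the calculation places a 9.6 kcal/mol barrier at ωB97M-V/def2-TZVP//B3LYP-D3(BJ)/def2-SVP in the gas phase, in free energy (harmonic, 1 atm), above the reactant at its lowest located minimum. Note the shift here: going from electronic energy to free energy (harmonic, 1 atm) at B3LYP-D3(BJ)/def2-SVP in the gas phase raises the barrier, counted from the reactant at its lowest located minimum, by 2.1 kcal/mol.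

The treatment of low modes after Grimme gives each vibration an entropy between that of a harmonic oscillator and that of a free rotor, the softer the vibration the closer to the rotor, while zero-point energy and enthalpy stay harmonic. With that treatment the step has an 8.8 kcal/mol barrier at ωB97M-V/def2-TZVP//B3LYP-D3(BJ)/def2-SVP in the gas phase, in free energy (low modes after Grimme, 1 atm), above the reactant at its lowest located minimum. For this shift, going from electronic energy to free energy (low modes after Grimme, 1 atm) at B3LYP-D3(BJ)/def2-SVP in the gas phase raises the barrier, counted from the reactant at its lowest located minimum, by 1.3 kcal/mol.

The standard state is the last thing to change. The harmonic treatment then gives a 9.6 kcal/mol barrier at ωB97M-V/def2-TZVP//B3LYP-D3(BJ)/def2-SVP in the gas phase, in free energy (harmonic, 1 M), above the reactant at its lowest located minimum. The Grimme treatment gives an 8.8 kcal/mol barrier at ωB97M-V/def2-TZVP//B3LYP-D3(BJ)/def2-SVP in the gas phase, in free energy (low modes after Grimme, 1 M), above the reactant at its lowest located minimum.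

Where does the step end up? The ring closes with a -7.0 kcal/mol reaction energy at ωB97M-V/def2-TZVP//B3LYP-D3(BJ)/def2-SVP in the gas phase, in electronic energy, between the minima at the two ends of the path. The geometry level has a -1.6 kcal/mol reaction energy at B3LYP-D3(BJ)/def2-SVP in the gas phase, in electronic energy, between the minima at the two ends of the path.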